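In `C[C:9]1=[CH:7][CH2:1][CH:10]=[C:3](Cc2ccccc2)[CH2:11]1>>C[c:9]1[cH:7][cH:1][cH:10][c:3](Cc2ccccc2)[cH:11]1.[H][H]` the bond H1-H11 has to be made, and the bonds H1-C1 and C11-H11 have to be broken. As drawn, from left to right, this step is a loss of dihydrogen from a cyclohexa-1,4-diene to an arene.

What is each molecule? The reactant is a six-membered carbon ring with two double bonds, C7-C9 and C3-C10, and two methylene carbons, C1 and C11, which stand opposite each other in the ring. The products are the arene, whose six ring carbons are all drawn alike, and dihydrogen.

What sits at the two carbons that lose hydrogen? C1 carries H1 and one further hydrogen, and its ring neighbours C7 and C10 each carry one hydrogen. C11 carries H11 and one further hydrogen, and its ring neighbours are C9, which bears a methyl group, and C3, which bears a benzyl group.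

Which ring bonds change? C1-C7, C1-C10, C9-C11 and C11-C3, single as drawn in the reactant, gain double-bond character. C7-C9 and C3-C10, double as drawn in the reactant, become ring bonds of the arene.

Every barrier is taken from the reactant at its lowest located minimum; the barriers told here are electronic energies, all at B3LYP-D3(BJ)/def2-SVP; no structure was relaxed in a solvent model: each such model acts on the gas-phase geometries as they are. From the gas phase to a conductor-like polarizable continuum model of acetonitrile this step's barrier goes from 47.2 kcal/mol to 46.8 kcal/mol, and the shift is -0.4 kcal/mol. Looking at all 117 counted steps of this class, the shift of the barrier has -0.3 kcal/mol as its median and -0.5 kcal/mol to -0.1 kcal/mol as the span of eight in ten; this step belongs to those counted and lies within that span. With a further step of the class in view, to get the barrier in the conductor-like model of acetonitrile, take 0.3 kcal/mol off the one in the gas phase; the margin that goes with the estimate is 0.2 kcal/mol, the span's greatest distance from the median; the margin is on the shift alone, not on how true the continuum model is; more than half of the median shift is margin here (0.2 kcal/mol of 0.3 kcal/mol): the direction carries to a further step, the size much less so. Worked through for this step, 47.2 kcal/mol less 0.3 kcal/mol equals 46.9 kcal/mol; the calculation in the conductor-like model of acetonitrile gives 46.8 kcal/mol, and that leaves 0.1 kcal/mol, inside the margin; without the 0.3 kcal/mol of the rule the gap is 0.4 kcal/mol.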